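Exam question: in the step `COC[NH2+:3][BH3-:4].C1C[C:6](=[O:2])C1>>COC[NH:3][BH2:4].C1C[CH:6]([OH:2])C1`, which bonds change, where does the transition state lie, how high is the barrier, and do the bonds change together or one after the other?

Answer: H3-O2 and H4-C6 form, while H3-N3 and B4-H4 break. As drawn, from left to right, this step is a transfer of two hydrogens from an amine borane to a carbonyl group. The left partner, `COC[NH2+:3][BH3-:4]`, holds H3 on the nitrogen N3 and H4 on the boron B4, with N3 and B4 bonded to each other; as drawn, N3 has a formal positive charge and B4 a formal negative one, and a methoxymethyl group stands on N3. The right partner, `[O:2]=[C:6]1CCC1`, is a ring of four carbon atoms with one oxygen outside the ring. In it, O2 is double-bonded to C6, and C6-O2 drops to a single bond. So the hydrogen on nitrogen has to reach oxygen, and the hydrogen on boron has to reach carbon. The drawn products show both moves: `C1C[CH:6]([OH:2])C1` carries the former H4 on C6 and the former H3 on O2, and `COC[NH:3][BH2:4]` keeps N3 and B4 bonded, with the formal charges gone from both.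

The path comes next. Here the level is B3LYP-D3(BJ)/def2-SVP in the gas phase, energies are told in electronic energy and a barrier is measured from the complex of the two partners, save where something else is named. By bond order is meant the Wiberg bond order in the IAO basis, by charge the IAO charge. The path runs in one stage.

Where does the transition state lie? The transition state lies at 36% of the stretch of the path in which the bonds change. What do the four bonds at H3 and H4 look like there? 36% of the way along the stretch of the path in which the bonds change, the electronic energy at B3LYP-D3(BJ)/def2-SVP in the gas phase lies 13.2 kcal/mol above the complex of the two partners; H3-O2 measures 1.36 Å (bond order 0.29), H4-C6 measures 1.40 Å (0.39), H3-N3 measures 1.15 Å (0.59), B4-H4 measures 1.35 Å (0.54).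

How high is the climb? The calculation finds a barrier that comes to 13.2 kcal/mol in electronic energy above the complex of the two partners at B3LYP-D3(BJ)/def2-SVP in the gas phase. Beside it stands a barrier that comes to 16.6 kcal/mol in electronic energy above the complex of the two partners at ωB97M-V/def2-TZVP//B3LYP-D3(BJ)/def2-SVP in the gas phase.

How far have the bond changes come at the transition state? Judged by how far the bond changes have come at the transition state, 37% on average (under 40% early, over 60% late), the transition state is early; the per cent of the stretch says where it lies on the way, which is another measure.

Do H3-O2 and H3-N3, the two bonds at H3, change together or one after the other? Along the path H3-O2 and H3-N3 change together. H3-O2 reaches half of its change at 41% of the stretch of the path in which the bonds change, and H3-N3 reaches half of its change at 41% of that stretch.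

And the two bonds at H4, B4-H4 and H4-C6: how do they stand at the transition state? B4-H4 and H4-C6 are about equally far along at the transition state. B4-H4 reaches half of its change at 38% of the stretch of the path in which the bonds change, and H4-C6 reaches half of its change at 38% of that stretch.

What remains of the bonds from H3 to N3 and from H4 to B4 on the way down the path? 77% of the way along the stretch of the path in which the bonds change, the electronic energy at B3LYP-D3(BJ)/def2-SVP in the gas phase lies 5.2 kcal/mol below the complex of the two partners; H3-O2 measures 0.98 Å (bond order 0.79), H4-C6 measures 1.11 Å (0.83), H3-N3 measures 1.87 Å (0.08), B4-H4 measures 1.75 Å (0.11).

At 77% of that stretch the path is not yet at its end: the energy there lies 7.8 kcal/mol above the minimum at the product end of the path. For the whole step the calculation arrives at a -13.0 kcal/mol reaction energy in electronic energy between the minima at the two ends of the path at B3LYP-D3(BJ)/def2-SVP in the gas phase.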